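Question: how does the rearrangement `C[O:6][C:9](N)(N)[CH2:4][CH2:7]C>>C[O:6][CH2:4][C:9](N)(N)[CH2:7]C` run along its path, where does its transition state lie, and how high is its barrier?

Start with what the drawn structures show. In the reactant `C[CH2:7][CH2:4][C:9](N)(N)[O:6]C`, C9 carries two amino groups, the methoxy oxygen O6 and the methylene carbon C4. C4 in turn is bonded to C7, the methylene end of an ethyl group. In the product `C[CH2:7][C:9](N)(N)[CH2:4][O:6]C`, C9 keeps both amino groups, and O6 and C7 have swapped places across the link between C4 and C9. The bond C9-O6 breaks and the bond C4-C7 breaks. The bond C4-O6 forms and the bond C9-C7 forms. At the transition state the reacting atoms C4, O6, C9 and C7 make up a ring of four atoms.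

What would one expect from these structures alone? The forecaster reasoned that an exchange of two saturated single bonds in one step should be costly, since two strong bonds would have to loosen at once. The forecaster argued that the lone pairs of the two amino groups could support a positive charge on C9, so that the oxygen should begin to leave that carbon at the outset. The forecaster pictured C7 then bridging between C4 and C9, and it reasoned that the new bond C9-C7 should develop ahead of the rupture of C4-C7 because a cationic carbon would pull the migrating group toward itself. From this sequence the forecaster inferred that the path would run in two stages, the oxygen loosening and then the alkyl shift with the oxygen attachment. The forecaster thought that the amino groups would bring the barrier down from a prohibitive height, and it expected the transition state to be central.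

Now the calculation, followed from the reactant end. Two conventions are needed: energies are given in electronic energy at B3LYP-D3(BJ)/def2-SVP in the gas phase, unless something else is named, and a barrier is counted from the minimum at the reactant end of the path. Further, by bond order is meant the Wiberg bond order in the IAO basis, by charge the IAO charge.

The place to look at the start of the stretch is the carbon-oxygen bond at C9, set against the three other changing bonds: 2% into the stretch of the path in which the bonds change, the electronic energy at B3LYP-D3(BJ)/def2-SVP in the gas phase stands at 12.6 kcal/mol above the minimum at the reactant end of the path; C9-C7 is 2.60 Å long (bond order 0.00), C4-O6 is 2.39 Å long (0.02), C4-C7 is 1.53 Å long (1.00), C9-O6 is 1.72 Å long (0.67).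

On the sequence of the two bonds at C9, along the path C9-O6 changes before C9-C7. For the oxygen's two bonds, along the path C9-O6 changes before C4-O6.

Where along this stretch is the top? The computed path shows that the transition state comes at 66% of the stretch of the path in which the bonds change. Its height comes out as an 85.7 kcal/mol barrier in electronic energy above the minimum at the reactant end of the path at B3LYP-D3(BJ)/def2-SVP in the gas phase. A single-point energy on the same geometries yields a 91.2 kcal/mol barrier in electronic energy above the minimum at the reactant end of the path at ωB97M-V/def2-TZVP//B3LYP-D3(BJ)/def2-SVP in the gas phase.

Beyond the top, the atoms to watch are C7, between C4 and C9, and O6 at its new partner C4: 75% into the stretch of the path in which the bonds change, the electronic energy at B3LYP-D3(BJ)/def2-SVP in the gas phase stands at 78.7 kcal/mol above the minimum at the reactant end of the path; C9-C7 is 2.22 Å long (bond order 0.44), C4-O6 is 1.77 Å long (0.60), C4-C7 is 2.27 Å long (0.19), C9-O6 is 2.49 Å long (0.03).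

What became of the forecast can now be said. As to the height, the blind forecast of 40.0 kcal/mol for the barrier in electronic energy above the minimum at the reactant end of the path at B3LYP-D3(BJ)/def2-SVP in the gas phase came out 45.7 kcal/mol too low. The blind forecast that C9-C7 would change before C4-C7 along the path has the numbers leaning against it: beyond the top they put C4-C7 ahead, though not by enough on every measure for a firm call. Concerning the place of the saddle point, the forecast that the transition state would be central holds: judged by how far the bond changes have come, the transition state is central. The forecast that the path would run in two stages does not hold: the path runs in one stage.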